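`F[C:4]([CH:7]=[CH2:1])=[CH2:9].O=C[C:5](F)=[CH2:8]`

Study note on one swap at C4. As drawn, for the fluoro member: `F[C:4]([CH:7]=[CH2:1])=[CH2:9].O=C[C:5](F)=[CH2:8]>>O=C[C@:5]1(F)[CH2:9][C:4](F)=[CH:7][CH2:1][CH2:8]1`. The diene `F[C:4]([CH:7]=[CH2:1])=[CH2:9]` carries its fluorine on C4, and C4 stands directly next to C9, one of the two diene ends. The dienophile `O=C[C:5](F)=[CH2:8]` has a fluorine and a formyl group on C5, while C8 is a bare methylene end. C1-C8 forms and C9-C5 forms, so a ring of six carbons closes. C4-C9, C1-C7 and C5-C8 drop to single bonds and C7-C4 rises to a double bond. The methyl member is the same reaction with `C[C:4]([CH:7]=[CH2:1])=[CH2:9]` as the diene: a methyl group takes the place of the fluorine on C4. The dienophile stays as it is. The change therefore sits next to a reacting atom, on a carbon that takes no new bond.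

From the structures the forecaster reasoned that the methyl group would raise the diene's occupied frontier orbital and make the diene a better nucleophile. The forecaster argued that the fluorine would on balance pull electron density out of the diene and weaken the donor-acceptor interaction. The forecaster thought that pairing C9 with C5 would be a mismatch in both members. It reasoned that this mismatch would penalise the methyl diene more and offset part of its advantage. The forecaster concluded that the methyl member would have the lower barrier, and it guessed a size for the gap.

The level is ωB97M-V/def2-TZVP//B3LYP-D3(BJ)/def2-SVP in the gas phase, the energies are given in electronic energy and a barrier is counted from the separated molecules, unless something else is named. On the order of the two members, the blind forecast that the methyl member would have the lower barrier holds: the barrier in electronic energy above the separated molecules at ωB97M-V/def2-TZVP//B3LYP-D3(BJ)/def2-SVP in the gas phase for the methyl member, 16.9 kcal/mol, is lower than that for the fluoro member, 18.6 kcal/mol. As for the size of the gap, the blind forecast of 2.0 kcal/mol for the gap by which the methyl member would lie below the other, both barriers taken in electronic energy above the separated molecules at ωB97M-V/def2-TZVP//B3LYP-D3(BJ)/def2-SVP in the gas phase, came out 0.3 kcal/mol too large, which counts as a hit. In the calculation, the barrier in electronic energy above the separated molecules at ωB97M-V/def2-TZVP//B3LYP-D3(BJ)/def2-SVP in the gas phase of the fluoro member lies 1.7 kcal/mol above that of the methyl member.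

Now the two transition states. For this part, charges are IAO charges and bond orders are Wiberg bond orders in the IAO basis, at B3LYP-D3(BJ)/def2-SVP. The swap stands one bond from C9. The bond to ask about now is C9-C5, with C1-C8 beside it. C9-C5 at the transition state of the methyl member, 2.56 Å, is longer than C1-C8, 2.04 Å. In the other member, C9-C5 at the transition state of the fluoro member, 2.57 Å, is longer than C1-C8, 2.03 Å. In terms of progress, C1-C8 is further along than C9-C5 at the transition state of the methyl member, and C1-C8 is further along than C9-C5 at the transition state of the fluoro member. Along the path, the transition state is early in both members. Side by side, the two members are about the same in the C1-C8 distance, the C9-C5 distance, the charge on C1, the charge on C8 and the charge on C5, all at the transition state.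

At the product end, with `O=C[C@@]1(F)CCC=C(F)C1` and `CC1=CCC[C@](F)(C=O)C1` as the cyclohexenes drawn, the reaction energy in electronic energy between the separate, relaxed molecules of the two sides at ωB97M-V/def2-TZVP//B3LYP-D3(BJ)/def2-SVP in the gas phase for the methyl member, -50.1 kcal/mol, and that for the fluoro member, -49.3 kcal/mol, are about the same. A second pair of barriers belongs here: the barrier in electronic energy above the separated molecules at B3LYP-D3(BJ)/def2-SVP in the gas phase for the methyl member, 8.5 kcal/mol, is lower than that for the fluoro member, 10.9 kcal/mol.

The atom to look at now is C9, the diene end next to C4. The charge on C9 at the transition state of the methyl member, -0.27 e, is more positive than that at the transition state of the fluoro member, -0.33 e. Does the charge on C9 go along with the barrier here?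

In this pair the lower barrier in electronic energy above the separated molecules at ωB97M-V/def2-TZVP//B3LYP-D3(BJ)/def2-SVP in the gas phase goes with the less negative charge on C9 at the transition state.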